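`[H]/[N:9]=[CH:2]/[C:8](C)=[C:3]=[NH:4].O=[CH:5]O`

The bonds to make are C5-C3 and N9-H5, the bond to break is C5-H5, and the reaction that asks for them is `[H]/[N:9]=[CH:2]/[C:8](C)=[C:3]=[NH:4].O=[CH:5]O>>[H]/[N:4]=[C:3]([C:5](=O)O)/[C:8](C)=[CH:2]\[NH2:9]`. The class of this step gathers steps that start from two molecules, drawn from a public data set and recomputed alike, in each of which, as here, a carbon-carbon bond forms, a hydrogen-nitrogen bond forms, a carbon-hydrogen bond breaks, a carbon-carbon single bond becomes a double bond, a carbon-carbon double bond becomes a single bond and a carbon-nitrogen double bond becomes a single bond. The sorting looks at the changing bonds and at which of them share an atom, at nothing beyond in the molecules; the members hold up to 9 non-hydrogen atoms. What are the two molecules? Read along the chain of `[H]/[N:9]=[CH:2]/[C:8](C)=[C:3]=[NH:4]`: N9 carries a hydrogen and is double-bonded to C2, C2 carries a hydrogen and is bonded to C8, C8 carries a methyl group and is double-bonded to C3, and C3 is double-bonded to N4, which carries a hydrogen. The other molecule, `O=[CH:5]O`, is formic acid: C5 bears a doubly bonded oxygen, a hydroxyl group and H5. What else changes along the chain? N9-C2 drops to a single bond, C8-C2 rises to a double bond and C3-C8 drops to a single bond. At the saddle point six of the seven named atoms form a ring, and the seventh lies outside it. And what is new in `[H]/[N:4]=[C:3]([C:5](=O)O)/[C:8](C)=[CH:2]\[NH2:9]`? C3 now bears the carboxylic acid group, and N9 bears two hydrogens as the amino group on C2. Electronic energies in the gas phase, barriers from the separated molecules; both levels on geometries from B3LYP-D3(BJ)/def2-SVP. Between B3LYP/def2-SVP and B3LYP-D3(BJ)/def2-SVP this step's barrier moves by -5.4 kcal/mol: from 29.1 kcal/mol to 23.7 kcal/mol. The 51 steps of its class computed alike show -6.1 kcal/mol in the median for that change, eight of ten between -7.5 kcal/mol and -5.0 kcal/mol: this step lies inside that span. For a next step computed alike expect the barrier at B3LYP-D3(BJ)/def2-SVP within 1.4 kcal/mol of its barrier at B3LYP/def2-SVP plus the class's median: of the steps counted, eight of ten or more bear that out. This step's own barriers, 29.1 kcal/mol at B3LYP/def2-SVP and 23.7 kcal/mol at B3LYP-D3(BJ)/def2-SVP, differ by 5.4 kcal/mol; the class's median added gives a sum of 23.0 kcal/mol, 0.7 kcal/mol away: within the allowance. This step is one of the 51 steps counted.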